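Here is the step on the board: `C/C(c1ccco1)=[C:8]1/[CH2:4][C:5](=O)[O:9]1>>CC(c1ccco1)=[C:8]=[CH2:4].O=[C:5]=[O:9]`. Look at the left side of it. C8, C4, C5 and O9 make up a four-membered ring. C5 carries the carbonyl oxygen and is joined to the ring oxygen O9, so the ring is a lactone. C4 is a methylene group between C5 and C8. C8 has a double bond out of the ring, to a carbon that bears a methyl group and a furan ring. Now compare the right side. C4-C5 breaks and O9-C8 breaks. C5-O9 rises to a double bond, and C5 leaves with its two oxygens as carbon dioxide. C4-C8 rises to a double bond, and C8 becomes the middle carbon of the allene.

The step drawn here, read from left to right, is a loss of carbon dioxide from a 4-alkylidene beta-lactone to an allene.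

How high is the pass between the two sides? And which number do you quote, when one saddle point can carry several? Let's go through them. Unless something else is named, an energy here is an electronic energy at ωB97M-V/def2-TZVP on geometries from B3LYP-D3(BJ)/def2-SVP in the gas phase, and a barrier is counted from the reactant at its lowest located minimum.

Start with the bare electronic energy: for this saddle point the calculation finds a barrier in electronic energy above the reactant at its lowest located minimum at ωB97M-V/def2-TZVP//B3LYP-D3(BJ)/def2-SVP in the gas phase that comes to 53.0 kcal/mol. With zero-point energy in, you have a barrier in electronic energy with zero-point energy above the reactant at its lowest located minimum at ωB97M-V/def2-TZVP//B3LYP-D3(BJ)/def2-SVP in the gas phase that comes to 50.1 kcal/mol.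

What comes next on the ladder? The enthalpy of activation is the difference in enthalpy between the saddle point and the reactant, with the zero-point energy, the thermal energy of motion and the pressure-volume term included on both sides. For our step you read a barrier in enthalpy above the reactant at its lowest located minimum at ωB97M-V/def2-TZVP//B3LYP-D3(BJ)/def2-SVP in the gas phase that comes to 50.6 kcal/mol.

Now free energy: you get a barrier in free energy (harmonic, 1 atm) above the reactant at its lowest located minimum at ωB97M-V/def2-TZVP//B3LYP-D3(BJ)/def2-SVP in the gas phase that comes to 48.9 kcal/mol. Change the treatment of the low modes and you have a barrier in free energy (low modes after Grimme, 1 atm) above the reactant at its lowest located minimum at ωB97M-V/def2-TZVP//B3LYP-D3(BJ)/def2-SVP in the gas phase that comes to 49.4 kcal/mol. And the standard state? Here you find a barrier in free energy (harmonic, 1 M) above the reactant at its lowest located minimum at ωB97M-V/def2-TZVP//B3LYP-D3(BJ)/def2-SVP in the gas phase that comes to 48.9 kcal/mol, and beside it a barrier in free energy (low modes after Grimme, 1 M) above the reactant at its lowest located minimum at ωB97M-V/def2-TZVP//B3LYP-D3(BJ)/def2-SVP in the gas phase that comes to 49.4 kcal/mol.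

Now keep the geometries and change the level. The barrier in electronic energy above the reactant at its lowest located minimum in the gas phase, always with the saddle point and the minima on both sides as optimised at B3LYP-D3(BJ)/def2-SVP, comes to 49.5 kcal/mol at B3LYP-D3(BJ)/def2-SVP, 53.4 kcal/mol at M06-2X/6-311+G(d,p), 51.8 kcal/mol at PBE0-D3(BJ)/def2-TZVP, 51.9 kcal/mol at ωB97X-D/6-311+G(d,p) and 53.0 kcal/mol at ωB97M-V/def2-TZVP.

How does each stand against the level of the geometries? In electronic energy in the gas phase, the change from B3LYP-D3(BJ)/def2-SVP to M06-2X/6-311+G(d,p)//B3LYP-D3(BJ)/def2-SVP raises the barrier, counted from the reactant at its lowest located minimum, by 3.9 kcal/mol. Next, in electronic energy in the gas phase, the change from B3LYP-D3(BJ)/def2-SVP to PBE0-D3(BJ)/def2-TZVP//B3LYP-D3(BJ)/def2-SVP raises the barrier, counted from the reactant at its lowest located minimum, by 2.3 kcal/mol. And in electronic energy in the gas phase, the change from B3LYP-D3(BJ)/def2-SVP to ωB97X-D/6-311+G(d,p)//B3LYP-D3(BJ)/def2-SVP raises the barrier, counted from the reactant at its lowest located minimum, by 2.4 kcal/mol.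

What does a surrounding medium do? Going from the gas phase to a conductor-like polarizable continuum model of acetonitrile at B3LYP-D3(BJ)/def2-SVP, in electronic energy, lowers the barrier, counted from the reactant at its lowest located minimum, by 2.6 kcal/mol, and going from the gas phase to the SMD (solvation model based on density) continuum model of acetonitrile at B3LYP-D3(BJ)/def2-SVP, in electronic energy, lowers the barrier, counted from the reactant at its lowest located minimum, by 1.9 kcal/mol. With the second solvent, going from the gas phase to a conductor-like polarizable continuum model of toluene at B3LYP-D3(BJ)/def2-SVP, in electronic energy, lowers the barrier, counted from the reactant at its lowest located minimum, by 1.4 kcal/mol, and going from the gas phase to the SMD (solvation model based on density) continuum model of toluene at B3LYP-D3(BJ)/def2-SVP, in electronic energy, moves the barrier, counted from the reactant at its lowest located minimum, by 0.9 kcal/mol, which counts as about the same.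

Where does the step lead? The path shows a -0.2 kcal/mol reaction energy in electronic energy between the minima at the two ends of the path at B3LYP-D3(BJ)/def2-SVP in the gas phase. It also has a 1.3 kcal/mol reaction energy in electronic energy between the minima at the two ends of the path at ωB97M-V/def2-TZVP//B3LYP-D3(BJ)/def2-SVP in the gas phase.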